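`O=[S@:5]1[CH2:2][CH:8]=[CH:6][C@H:7](C(F)(F)F)[O:1]1`

Let us start with what stands on the board. We have a six-membered ring of S5, C2, C8, C6, C7 and O1. Sulfur S5 carries a doubly bonded oxygen outside the ring and is tied to the methylene carbon C2 and to the ring oxygen O1. Next to O1 sits C7, which bears one hydrogen and the trifluoromethyl group, and C8 and C6 share the ring's double bond. We write the step out as `O=[S@:5]1[CH2:2][CH:8]=[CH:6][C@H:7](C(F)(F)F)[O:1]1>>O=[S:5]=[O:1].FC(F)(F)/[CH:7]=[CH:6]/[CH:8]=[CH2:2]`.

The step drawn here, read from left to right, is a retro-hetero-Diels-Alder loss of sulfur dioxide from a sultine to a diene.

Two bonds break, C2-S5 and C7-O1. Reading the drawing around the ring, C2-C8 rises to a double bond, C6-C7 rises to a double bond, O1-S5 rises to a double bond, and C8-C6 drops to a single bond. At the transition state the reacting atoms form a ring of six atoms, and the arrangement is exo.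

What would we say from the structures alone? The forecaster reasoned that the ring would open in one concerted but asynchronous event. It thought the carbon-oxygen bond at C7 the weaker link, which should be further broken at the saddle point. The forecaster expected positive character to build up at C7, and it reasoned that the trifluoromethyl group would oppose that buildup and might slightly raise the barrier. For the overall energy, the forecaster reasoned that breaking two bonds and a ring to form only pi bonds should cost energy. It expected the weak ring bonds and the stability of sulfur dioxide to hold that cost down.

Now we need a number for the climb. Unless something else is named, an energy here is an electronic energy at ωB97M-V/def2-TZVP on geometries from B3LYP-D3(BJ)/def2-SVP in the gas phase, and a barrier is counted from the reactant at its lowest located minimum. The saddle point stands at a barrier in electronic energy above the reactant at its lowest located minimum at ωB97M-V/def2-TZVP//B3LYP-D3(BJ)/def2-SVP in the gas phase that comes to 29.0 kcal/mol. The blind forecast of 27.0 kcal/mol for the barrier in electronic energy above the reactant at its lowest located minimum at ωB97M-V/def2-TZVP//B3LYP-D3(BJ)/def2-SVP in the gas phase lies 2.0 kcal/mol under the calculated value and counts as a hit.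

Let us walk through the kinds of energy, starting from that bare electronic value. With zero-point energy we have a barrier in electronic energy with zero-point energy above the reactant at its lowest located minimum at ωB97M-V/def2-TZVP//B3LYP-D3(BJ)/def2-SVP in the gas phase that comes to 27.1 kcal/mol. Enthalpy comes next, with a barrier in enthalpy above the reactant at its lowest located minimum at ωB97M-V/def2-TZVP//B3LYP-D3(BJ)/def2-SVP in the gas phase that comes to 27.4 kcal/mol. The harmonic free energy gives a barrier in free energy (harmonic, 1 atm) above the reactant at its lowest located minimum at ωB97M-V/def2-TZVP//B3LYP-D3(BJ)/def2-SVP in the gas phase that comes to 26.7 kcal/mol. Treating the low modes after Grimme, we write down a barrier in free energy (low modes after Grimme, 1 atm) above the reactant at its lowest located minimum at ωB97M-V/def2-TZVP//B3LYP-D3(BJ)/def2-SVP in the gas phase that comes to 26.7 kcal/mol. The standard state is the reference concentration to which the free energy of a dissolved species is tied. Changing that reference, we arrive at a barrier in free energy (harmonic, 1 M) above the reactant at its lowest located minimum at ωB97M-V/def2-TZVP//B3LYP-D3(BJ)/def2-SVP in the gas phase that comes to 26.7 kcal/mol. The low-mode treatment on the same reference gives a barrier in free energy (low modes after Grimme, 1 M) above the reactant at its lowest located minimum at ωB97M-V/def2-TZVP//B3LYP-D3(BJ)/def2-SVP in the gas phase that comes to 26.7 kcal/mol.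

Next we hold the structures still and change the method. Keeping the structures of the saddle point and of the minima on both sides as B3LYP-D3(BJ)/def2-SVP gave them, the barrier in electronic energy above the reactant at its lowest located minimum in the gas phase is 22.6 kcal/mol at B3LYP-D3(BJ)/def2-SVP, 32.3 kcal/mol at M06-2X/6-31G(d), 31.3 kcal/mol at ωB97X-D/def2-SVP, 27.4 kcal/mol at ωB97X-D/def2-TZVP and 29.0 kcal/mol at ωB97M-V/def2-TZVP. We can also take the shifts one at a time. Set against B3LYP-D3(BJ)/def2-SVP, M06-2X/6-31G(d)//B3LYP-D3(BJ)/def2-SVP raises the barrier, counted from the reactant at its lowest located minimum, by 9.7 kcal/mol, both in electronic energy in the gas phase. Set against B3LYP-D3(BJ)/def2-SVP, ωB97X-D/def2-SVP//B3LYP-D3(BJ)/def2-SVP raises the barrier, counted from the reactant at its lowest located minimum, by 8.7 kcal/mol, both in electronic energy in the gas phase. Set against B3LYP-D3(BJ)/def2-SVP, ωB97X-D/def2-TZVP//B3LYP-D3(BJ)/def2-SVP raises the barrier, counted from the reactant at its lowest located minimum, by 4.8 kcal/mol, both in electronic energy in the gas phase.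

Where does the step lead? The path ends with a reaction energy of 6.2 kcal/mol in electronic energy between the minima at the two ends of the path at ωB97M-V/def2-TZVP//B3LYP-D3(BJ)/def2-SVP in the gas phase. The geometry's own method gives a reaction energy of 8.6 kcal/mol in electronic energy between the minima at the two ends of the path at B3LYP-D3(BJ)/def2-SVP in the gas phase. The two sides also show a reaction energy of 7.3 kcal/mol in electronic energy between the separate, relaxed molecules of the two sides at ωB97M-V/def2-TZVP//B3LYP-D3(BJ)/def2-SVP in the gas phase. The blind forecast of 6.0 kcal/mol for the reaction energy in electronic energy between the separate, relaxed molecules of the two sides at ωB97M-V/def2-TZVP//B3LYP-D3(BJ)/def2-SVP in the gas phase lies 1.3 kcal/mol under the calculated value and counts as a hit.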